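Two bonds have to be made in `[CH:1]#[N+:6][CH2-:9].C/[CH:5]=[CH:8]\[N+](=O)[O-]>>C[C@@H:5]1[CH2:9][N:6]=[CH:1][C@@H:8]1[N+](=O)[O-]`: C1-C8 and C9-C5. Nothing drawn has to break outright, and C8-C5 drops to a single bond. The step drawn here, read from left to right, is a 1,3-dipolar cycloaddition of a nitrile ylide to an alkene.

Start with the left-hand partner. C1 carries one hydrogen and is tied to N6 by a triple bond as drawn. N6 is drawn with a plus sign, and its other neighbour, C9, is a methylene end drawn with a minus sign. So this small partner has three heavy atoms in a row, and the two outer ones, C1 and C9, are the atoms that the labels send into new bonds.

The other partner is an alkene with two different ends. C5 carries the methyl group and one hydrogen, and C8 carries the nitro group and one hydrogen. The labels pair the ends: C1 goes to the nitro-bearing C8, and C9 goes to the methyl-bearing C5. In the product, C5, C9, N6, C1 and C8 make up the ring, and C5 and C8 are drawn as stereocentres. The drawn product has a five-membered ring with one nitrogen in it and a carbon-nitrogen double bond, and the methyl and nitro groups stand on neighbouring ring carbons.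

For a practical reader the open matters are plain: what it costs in energy to get over the top, and where the atoms stand on the way.

For all that follows, energies are given in electronic energy at B3LYP-D3(BJ)/def2-SVP in the gas phase and a barrier is counted from the complex of the two partners, unless something else is named. By bond order is meant the Wiberg bond order in the IAO basis, by charge the IAO charge.

Now look at the two pairs of atoms that must join, C1 with C8 and C9 with C5: 25% of the way along the stretch of the path in which the bonds change, the electronic energy at B3LYP-D3(BJ)/def2-SVP in the gas phase lies 5.4 kcal/mol above the complex of the two partners; C1-C8 measures 2.50 Å (bond order 0.16), C9-C5 measures 2.46 Å (0.21).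

Where does the transition state lie? The transition state is reached at 30% of the stretch of the path in which the bonds change.

How high is the barrier? The path has a 5.6 kcal/mol barrier in electronic energy above the complex of the two partners at B3LYP-D3(BJ)/def2-SVP in the gas phase, and beside it stands a 7.3 kcal/mol barrier in electronic energy above the complex of the two partners at ωB97M-V/def2-TZVP//B3LYP-D3(BJ)/def2-SVP in the gas phase.

How far have the two forming bonds come at the transition state? At the transition state the two forming bonds stand, on average, at 23% of their change in bond order; under 40% counts as early and over 60% as late, so it is early; the per cent of the stretch measures something else, the place on the way. Along the path the bonds change in one stage.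

Look once more at C1 with C8 and C9 with C5: 76% of the way along the stretch of the path in which the bonds change, the electronic energy at B3LYP-D3(BJ)/def2-SVP in the gas phase lies 26.4 kcal/mol below the complex of the two partners; C1-C8 measures 1.96 Å (bond order 0.72), C9-C5 measures 1.86 Å (0.84). The path goes on beyond the point at 76% of that stretch: the energy there is still 38.8 kcal/mol above the minimum at the product end of the path. The calculation gives a reaction energy of -65.2 kcal/mol in electronic energy between the minima at the two ends of the path at B3LYP-D3(BJ)/def2-SVP in the gas phase. For steps of this kind the more reliable ωB97M-V/def2-TZVP puts the reaction energy about 8 kcal/mol lower than B3LYP-D3(BJ)/def2-SVP does, which would make it about -73 kcal/mol for this step.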